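Notes to self on what "the barrier" means for this step. Start with what sits where. In `[CH2:5]=[N+:8]([O-:9])CC(=O)OC`, C5 is a bare methylene end double-bonded to N8, and N8 also carries O9 and a methylene with the ester group. In `C/[CH:4]=[CH:1]/C(F)(F)F`, C1 bears the trifluoromethyl group and C4 bears a methyl group. The whole step is `COC(=O)C[N+:8](=[CH2:5])[O-:9].C/[CH:4]=[CH:1]/C(F)(F)F>>COC(=O)C[N:8]1[CH2:5][C@H:1](C(F)(F)F)[C@@H:4](C)[O:9]1`.

The step drawn here, read from left to right, is a 1,3-dipolar cycloaddition of a nitrone to an alkene.

C5-C1 and O9-C4 are the two bonds that form. C5-N8 drops to a single bond, and C1-C4 drops to a single bond. The product ring holds five atoms: N8, C5, C1, C4 and O9.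

From the structures one would expect the trifluoromethyl group to make the alkene electron-poor. The forecaster reasoned that groups on both alkene carbons must bend out of plane, and that this should push the barrier up. The forecaster argued that the electron-poor alkene should be well matched to the nitrone carbon (probably a mistake, since a nitrone's nucleophilic end is the oxygen), and that this match should pull the barrier down. The forecaster reasoned that two pi bonds are traded for two sigma bonds, and that the step should therefore run strongly downhill.

Now the numbers. Unless the sentence names something else, read every energy as electronic energy at ωB97M-V/def2-TZVP on geometries from B3LYP-D3(BJ)/def2-SVP in the gas phase and every barrier as measured from the separated molecules. This step's numbers are for its endo transition state. Endo and exo go by the alkene's methyl group here, and not by its trifluoromethyl group. The calculation gives a 9.6 kcal/mol barrier in electronic energy above the separated molecules at ωB97M-V/def2-TZVP//B3LYP-D3(BJ)/def2-SVP in the gas phase. The blind forecast of 14.0 kcal/mol for the barrier in electronic energy above the separated molecules at ωB97M-V/def2-TZVP//B3LYP-D3(BJ)/def2-SVP in the gas phase turned out 4.4 kcal/mol too high.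

Kinds of energy next. Beside that bare figure stands an 11.3 kcal/mol barrier in electronic energy with zero-point energy above the separated molecules at ωB97M-V/def2-TZVP//B3LYP-D3(BJ)/def2-SVP in the gas phase. Enthalpy comes after it, with a 10.6 kcal/mol barrier in enthalpy above the separated molecules at ωB97M-V/def2-TZVP//B3LYP-D3(BJ)/def2-SVP in the gas phase.

The free energy of activation is the free-energy difference between the saddle point and the separated reactants at a chosen temperature and standard state.

The first such figure is a 25.2 kcal/mol barrier in free energy (harmonic, 1 atm) above the separated molecules at ωB97M-V/def2-TZVP//B3LYP-D3(BJ)/def2-SVP in the gas phase. The low modes get their own treatment in a 25.8 kcal/mol barrier in free energy (low modes after Grimme, 1 atm) above the separated molecules at ωB97M-V/def2-TZVP//B3LYP-D3(BJ)/def2-SVP in the gas phase. The standard state changes in a 23.3 kcal/mol barrier in free energy (harmonic, 1 M) above the separated molecules at ωB97M-V/def2-TZVP//B3LYP-D3(BJ)/def2-SVP in the gas phase. With both changes comes a 23.9 kcal/mol barrier in free energy (low modes after Grimme, 1 M) above the separated molecules at ωB97M-V/def2-TZVP//B3LYP-D3(BJ)/def2-SVP in the gas phase.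

Now the method. Level after level on the same structures (the saddle point and the minima on both sides, from B3LYP-D3(BJ)/def2-SVP), the barrier in electronic energy above the separated molecules in the gas phase reads 3.1 kcal/mol at B3LYP-D3(BJ)/def2-SVP, 4.4 kcal/mol at M06-2X/6-31G(d), 9.8 kcal/mol at ωB97X-D/6-311+G(d,p), 12.0 kcal/mol at ωB97X-D/def2-TZVP and 9.6 kcal/mol at ωB97M-V/def2-TZVP. Each of these can also be written as a shift from the starting level. From B3LYP-D3(BJ)/def2-SVP to M06-2X/6-31G(d)//B3LYP-D3(BJ)/def2-SVP the barrier, counted from the separated molecules, rises by 1.3 kcal/mol; both barriers are in electronic energy in the gas phase. Next, from B3LYP-D3(BJ)/def2-SVP to ωB97X-D/6-311+G(d,p)//B3LYP-D3(BJ)/def2-SVP the barrier, counted from the separated molecules, rises by 6.7 kcal/mol; both barriers are in electronic energy in the gas phase. Then, from B3LYP-D3(BJ)/def2-SVP to ωB97X-D/def2-TZVP//B3LYP-D3(BJ)/def2-SVP the barrier, counted from the separated molecules, rises by 8.9 kcal/mol; both barriers are in electronic energy in the gas phase.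

Continuum solvent comes last, two solvents with two models each. First, at B3LYP-D3(BJ)/def2-SVP, in electronic energy, a conductor-like polarizable continuum model of toluene in place of the gas phase raises the barrier, counted from the separated molecules, by 2.1 kcal/mol. Then, at B3LYP-D3(BJ)/def2-SVP, in electronic energy, the SMD (solvation model based on density) continuum model of toluene in place of the gas phase raises the barrier, counted from the separated molecules, by 2.4 kcal/mol. Switching the solvent, at B3LYP-D3(BJ)/def2-SVP, in electronic energy, a conductor-like polarizable continuum model of acetonitrile in place of the gas phase raises the barrier, counted from the separated molecules, by 4.1 kcal/mol. And at B3LYP-D3(BJ)/def2-SVP, in electronic energy, the SMD (solvation model based on density) continuum model of acetonitrile in place of the gas phase raises the barrier, counted from the separated molecules, by 3.6 kcal/mol.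

Where does the step lead? The path closes with a reaction energy that comes to -32.7 kcal/mol in electronic energy between the minima at the two ends of the path at ωB97M-V/def2-TZVP//B3LYP-D3(BJ)/def2-SVP in the gas phase. The geometry's own method gives a reaction energy that comes to -27.7 kcal/mol in electronic energy between the minima at the two ends of the path at B3LYP-D3(BJ)/def2-SVP in the gas phase. The calculation also has a reaction energy that comes to -40.0 kcal/mol in electronic energy between the separate, relaxed molecules of the two sides at ωB97M-V/def2-TZVP//B3LYP-D3(BJ)/def2-SVP in the gas phase. The blind forecast of -30.0 kcal/mol for the reaction energy in electronic energy between the separate, relaxed molecules of the two sides at ωB97M-V/def2-TZVP//B3LYP-D3(BJ)/def2-SVP in the gas phase turned out 10.0 kcal/mol too high.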